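In `C[C:10]1=[C:9](OC(F)(F)F)[C:1](=[O:6])[C:7](=[O:5])[O:4]1>>C[C:10]([C:9](OC(F)(F)F)=[C:1]=[O:6])=[O:4].[C-:7]#[O+:5]` the bonds that have to be broken are O4-C7 and C7-C1, and no pair of atoms that is unbonded on the left becomes bonded on the right. The step drawn here, read from left to right, is a loss of carbon monoxide from a furan-2,3-dione to an alpha-oxoketene. The reactant `C[C:10]1=[C:9](OC(F)(F)F)[C:1](=[O:6])[C:7](=[O:5])[O:4]1` is a five-membered ring of O4, C10, C9, C1 and C7, in which O4 is the one ring atom that is not carbon. C10 carries a methyl group and is joined by a double bond to C9, which carries the trifluoromethoxy group through its oxygen. C1 and C7 are neighbouring carbonyl carbons: C1 bears O6 and C7 bears O5, each by a double bond. C7 is thus bonded to three atoms: O4, O5 and C1. Both bonds that break end at C7, so this carbon departs with O5 as its one remaining partner. Cleavage of O4-C7 and C7-C1 opens the ring and gives `[C-:7]#[O+:5]`, in which the C7-O5 bond rises to a triple bond, with a formal negative charge on C7 and a formal positive charge on O5. In the other product, `C[C:10](=[O:4])[C:9](=[C:1]=[O:6])OC(F)(F)F`, the O4-C10 bond rises to a double bond, so C10 is a ketone carbon bearing the methyl group. The C9-C10 bond drops to a single bond and the C1-C9 bond rises to a double bond. C1 now stands between C9 and O6, double-bonded to each, and the C1-O6 bond is drawn double on both sides of the reaction. C9 keeps the trifluoromethoxy group, and the methyl group on C10 stays in place. In this class one molecule passes through the saddle point; level, geometries and harmonic frequencies: B3LYP-D3(BJ)/def2-SVP, gas phase; both barriers count from the reactant at its lowest located minimum. Added here is the change in zero-point energy, the energy that a molecule's vibrations keep even at absolute zero. The barrier goes from 29.9 kcal/mol in electronic energy to 27.0 kcal/mol with zero-point energy: by -2.9 kcal/mol. 313 reactions of the class are counted: their median correction is -2.8 kcal/mol, and four of five run from -3.0 kcal/mol to -2.5 kcal/mol. For a further reaction of the class: its electronic barrier less 2.8 kcal/mol, margin 0.3 kcal/mol: enough in at least four of five counted reactions. For this reaction the median correction gives 27.1 kcal/mol, the computed barrier 27.0 kcal/mol: a gap of 0.1 kcal/mol, inside the margin.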